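`C[C:8](=O)[O:3]/[CH:7]=[CH:4]\[CH:6]=[N:1]\c1cccc(Cl)c1>>C[C:8](=O)[N:1](c1cccc(Cl)c1)/[CH:6]=[CH:4]\[CH:7]=[O:3]`

`C[C:8](=O)[O:3]/[CH:7]=[CH:4]\[CH:6]=[N:1]\c1cc(F)cc(F)c1>>C[C:8](=O)[N:1](c1cc(F)cc(F)c1)/[CH:6]=[CH:4]\[CH:7]=[O:3]`

The two reactions shown share their class: either one, taken from left to right as drawn, is a 1,5-shift of an acyl group from oxygen to nitrogen.

The single change between the two structures lies on N1: the 3-chlorophenyl member carries a 3-chlorophenyl group there, and the 3,5-difluorophenyl member carries a 3,5-difluorophenyl group. On the left-hand side of each reaction stands an open chain running through O3, C7, C4, C6 and N1, with an acetyl group bonded through C8 to O3. On the right-hand side, the same acetyl group is bonded through C8 to N1, and O3 ends the chain as a carbonyl oxygen on C7.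

Both reactions change the same bonds. N1-C8 forms and O3-C8 breaks. C6-C4 rises to a double bond, as does C7-O3. N1-C6 drops to a single bond, as does C4-C7.

The changed group sits on N1 on both sides, bonded through a ring carbon directly to an atom whose bonds change. On the left-hand side, that nitrogen also carries the double bond to C6. On the right-hand side, it also carries the acetyl group, so the ring and C8 are attached to the same atom. The halogens stand further off: one ring carbon separates each halogen-bearing carbon from the ring carbon attached to N1. The 3-chlorophenyl member has one such position occupied by chlorine, and the 3,5-difluorophenyl member has two occupied by fluorine.

Lower means more negative or less positive, and a lower member is named only where the two differ by more than 1.0 kcal/mol; in the solvent model no structure is relaxed again: reactants and products stand as optimised in the gas phase; for both members the reaction energy is taken between the reactant and the product, each at its lowest located minimum, right-hand side less left-hand side; the reaction energies compared are electronic ones, from the single level B3LYP-D3(BJ)/def2-SVP.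

The 3-chlorophenyl member's reaction energy in the gas phase amounts to -1.5 kcal/mol, the 3,5-difluorophenyl member's to -3.5 kcal/mol; the difference comes to 2.0 kcal/mol, and the lower value belongs to the 3,5-difluorophenyl member.

In a conductor-like polarizable continuum model of acetonitrile the 3-chlorophenyl member shows a reaction energy of -5.6 kcal/mol, the 3,5-difluorophenyl member one of -6.5 kcal/mol, 0.9 kcal/mol from each other: no lower member is named.

Subtracting the 3-chlorophenyl member's reaction energy from the 3,5-difluorophenyl member's gives the energy of a formal exchange: the 3,5-difluorophenyl member's reaction forwards, the 3-chlorophenyl member's backwards.

On going from the gas phase to the conductor-like model of acetonitrile the reaction energy of the 3-chlorophenyl member shifts by -4.1 kcal/mol, the one of the 3,5-difluorophenyl member by -3.0 kcal/mol; with its sign, the difference is -2.0 kcal/mol before and -0.9 kcal/mol after the change, 1.1 kcal/mol apart.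

For 168 pairs from 147 reactions of the class, by size, reaction energies shift by 2.0 kcal/mol in the median and differences change by 1.1 kcal/mol; eight in ten differences change by no more than 2.2 kcal/mol; ranking is possible in the gas phase for 107 pairs: in the conductor-like model of acetonitrile the ranking comes out the same in 82, opposite in 2, too close to call in 23; this pair was itself counted.

Given a further pair from this class, estimate the difference in the conductor-like model of acetonitrile by the one in the gas phase; eight times out of ten the two lie within 2.2 kcal/mol; the lower member stays the lower in 82 of 107 pairs that can be ranked; one reaction energy alone shifts by 2.0 kcal/mol in the median, more than the 1.1 kcal/mol of a difference but short of double; the counts compare one setting with the other and give no verdict on the continuum model.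

The rule, applied to this pair, misses by 1.1 kcal/mol, within the 2.2 kcal/mol allowed; in the gas phase the lower reaction energy belongs to the 3,5-difluorophenyl member; in the conductor-like model of acetonitrile the call is too close.

How often such an estimate holds was counted on some computed cases of the class; for further cases it may hold less often.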